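`C/[N:6]=[C:5](C)\[C:2](O)=[CH:4]\N`

What stands on the reacting atoms? In both members a four-atom chain N6, C5, C2, C4 carries the change. N6 bears a methyl group, C5 a methyl group, and C4 an amino group and a hydrogen. The hydroxy member is `C/[N:6]=[C:5](C)\[C:2](O)=[CH:4]\N` and the hydrogen member is `C/[N:6]=[C:5](C)\[CH:2]=[CH:4]\N`.

What must happen between reactant and product? C4-N6 forms, and a four-membered ring closes. C2-C4 drops to a single bond, C5-N6 drops to a single bond, and the bond from C2 to C5 rises to a double bond. For the hydroxy member the whole change reads `C/[N:6]=[C:5](C)\[C:2](O)=[CH:4]\N>>C[N:6]1[C:5](C)=[C:2](O)[C@H:4]1N`.

What is changed, and where does it sit? Only the group on C2 differs: a hydroxy group in one member, a hydrogen in the other. C2 takes no part in the new bond. It sits next to C4, one end of that bond, and two of the bonds that change their order meet at it.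

What would one expect from the structures alone? The forecaster reasoned that the hydroxy group would be conjugated with the chain in the reactant and would stabilise that reactant against the parent. It thought that this conjugation would be partly disrupted at the saddle point. The forecaster judged that the hydroxy group would give back little there, because it pictured N6 and not C2 as the end that brings the electrons. The forecaster expected the hydrogen member to have the lower barrier, by a small margin.

On the convention of the energies: barriers are counted from the reactant as the data set optimised it on its own; unless something else is named they are given in electronic energy, in the gas phase, at B3LYP-D3/TZVP. The energies are the RGD1 data set's own, at B3LYP-D3/TZVP; the set assigned each saddle point to its reaction with a trained classifier and reports no path followed from any of them at a DFT level; bond orders and charges are ours, at B3LYP-D3(BJ)/def2-SVP on the data set's geometries.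

Which member has the lower barrier? On that question, the blind forecast that the hydrogen member would have the lower barrier does not hold: the barrier in electronic energy at B3LYP-D3/TZVP in the gas phase (above the reactant as the data set optimised it on its own) for the hydroxy member, 43.5 kcal/mol, is lower than that for the hydrogen member, 46.1 kcal/mol. As to the size of the gap, the blind forecast of 2.0 kcal/mol for the gap by which the hydrogen member would lie below the other, both barriers taken in electronic energy at B3LYP-D3/TZVP in the gas phase (above the reactant as the data set optimised it on its own), came out 4.6 kcal/mol too large. From one member to the other, the barrier in electronic energy at B3LYP-D3/TZVP in the gas phase (above the reactant as the data set optimised it on its own) of the hydroxy member lies 2.6 kcal/mol below that of the hydrogen member.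

Where does each step come out in energy? Set side by side, the reaction energy in electronic energy at B3LYP-D3/TZVP in the gas phase (between the molecules of the two sides, each as the data set optimised it on its own) for the hydrogen member, 22.5 kcal/mol, and that for the hydroxy member, 22.5 kcal/mol, are about the same.

How far has the new bond come at the saddle point? A word on the quantities: charges are IAO charges and bond orders are Wiberg bond orders in the IAO basis, at B3LYP-D3(BJ)/def2-SVP on the data set's geometries. For the bond that closes the ring, the share of its change in bond order that C4-N6 has made at the transition state of the hydrogen member, 44%, and that at the transition state of the hydroxy member, 43%, are about the same. On the position of the saddle point, the transition state is central in both members.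

What charge sits on the two ends of the new bond? At the nitrogen end the calculation has N6 with a charge of -0.38 e at the transition state of the hydroxy member and N6 with a charge of -0.40 e at the transition state of the hydrogen member. At the carbon end, the neighbour of the varied position, the charge on C4 at the transition state of the hydroxy member, 0.00 e, is more negative than that at the transition state of the hydrogen member, 0.06 e.

Does the charge on C4 go along with the barrier in this pair?

In this pair the lower barrier in electronic energy at B3LYP-D3/TZVP in the gas phase goes with the more negative charge on C4 at the transition state.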